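Two bonds have to be made in `F/[CH:3]=[CH:8]/[CH:2]=[CH2:4].N#Cc1cccc([CH:6]=[O:7])c1>>N#Cc1cccc([C@H:6]2[CH2:4][CH:2]=[CH:8][C@H:3](F)[O:7]2)c1`: C4-C6 and C3-O7. In the drawing, C6-O7 drops to a single bond, C4-C2 drops to a single bond, C8-C3 drops to a single bond, and C2-C8 rises to a double bond. The new ring holds six atoms: C6, C4, C2, C8, C3 and O7.

The diene `[CH2:4]=[CH:2]/[CH:8]=[CH:3]/F` stays the same throughout. The change is on the aldehyde partner: the 3-cyanophenyl member brings `N#Cc1cccc([CH:6]=[O:7])c1`, and the oxazol-2-yl member brings `[O:7]=[CH:6]c1ncco1`. The group in question hangs on C6, an atom that picks up a new bond, C4-C6. O7, one end of the other new bond, is attached to that same C6.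

Several things are open for a chemist choosing between these two aldehydes. How high is the barrier for each? Does the swap on C6 show at C4-C6, the bond it touches directly, or also at C3-O7? Where does each reaction end?

For the energies, the level is ωB97M-V/def2-TZVP//B3LYP-D3(BJ)/def2-SVP in the gas phase, the energies are given in electronic energy and a barrier is counted from the separated molecules, unless something else is named. Now the barrier: in the calculation, going from the 3-cyanophenyl member to the oxazol-2-yl member lowers the barrier in electronic energy above the separated molecules at ωB97M-V/def2-TZVP//B3LYP-D3(BJ)/def2-SVP in the gas phase by 2.1 kcal/mol, from 22.6 kcal/mol to 20.5 kcal/mol.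

Next come the two transition states, each with the reacting atoms in a ring of six atoms, and each exo. Start with C4-C6, the bond on C6, then take C3-O7. How long is each at the saddle point, and how far has each come? The bond orders are of Wiberg's kind, in the IAO basis, at B3LYP-D3(BJ)/def2-SVP. In the optimised structures, the two members are about the same in the C4-C6 distance, the C3-O7 distance, the share of its change in bond order that C4-C6 has made and the share of its change in bond order that C3-O7 has made, all at the transition state. Placed along the path, the transition state is early in both members.

Where the step ends is the remaining question, and on the product side the reaction energy in electronic energy between the separate, relaxed molecules of the two sides at ωB97M-V/def2-TZVP//B3LYP-D3(BJ)/def2-SVP in the gas phase for the oxazol-2-yl member, -37.1 kcal/mol, is lower than that for the 3-cyanophenyl member, -34.2 kcal/mol.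

The last thing to look at is the pair of barriers from the geometry optimisation itself, and there the barrier in electronic energy above the separated molecules at B3LYP-D3(BJ)/def2-SVP in the gas phase for the 3-cyanophenyl member, 17.7 kcal/mol, is higher than that for the oxazol-2-yl member, 15.9 kcal/mol.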